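In `[CH2:4]=[N+:7]=[N-:1].O=C1C=CC(=O)N1C[CH:6]=[CH2:3]>>O=C1C=CC(=O)N1C[C@H:6]1[N:1]=[N:7][CH2:4][CH2:3]1`, the diazo carbon C4 of diazomethane carries two hydrogens and no other group. It is double-bonded to the central nitrogen N7, which is double-bonded in turn to the terminal nitrogen N1. As drawn, N7 bears the formal positive charge and N1 the formal negative one. The partner is a maleimide with an allyl group on its ring nitrogen. That ring nitrogen sits between two carbonyl groups, and the ring holds a carbon-carbon double bond of its own. The allyl group ends in the alkene that reacts. C6 is its inner carbon, joined to the methylene group that leads to the ring nitrogen, and C3 is its outer carbon, a methylene end with two hydrogens. So the two reacting carbons differ as drawn: C6 carries the substituent and one hydrogen, and C3 carries no substituent.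

The product shows which ends meet. C4 is joined to C3 and N1 to C6, so the diazo carbon ends up on the methylene end of the alkene and the terminal nitrogen on the substituted carbon. Two bonds form in the same step, and at the saddle point the reacting atoms C4, N7, N1, C6 and C3 form a ring of five atoms. The product ring runs C6, N1, N7, C4, C3, with a nitrogen-nitrogen double bond between N1 and N7 and no formal charge on either nitrogen. C6 is a stereocentre in the product as drawn. The maleimide ring and its double bond stand unchanged in the product, attached through the same methylene group.

No structure was relaxed in a solvent: each number there rests on single points at the gas-phase geometries and is set against the gas phase; energies are electronic, at B3LYP-D3(BJ)/def2-SVP, the barrier counted from the complex of the two partners; 0.5 kcal/mol or less counts as about the same. For this step the calculation gives a barrier of 16.3 kcal/mol in the gas phase. With the conductor-like model, acetonitrile raises the barrier by 0.2 kcal/mol; toluene raises it by 0.2 kcal/mol: both count as about the same as in the gas phase. With SMD, acetonitrile lowers the barrier by 0.1 kcal/mol; toluene lowers it by 0.2 kcal/mol: both count as about the same as in the gas phase. The conductor-like model and SMD lie within 0.5 kcal/mol of each other in the barrier, for each solvent. By charge is meant the IAO charge. The labelled atoms are the diazo carbon C4, the central nitrogen N7, the terminal nitrogen N1 and the alkene carbons C3 and C6: C4-C3 and N1-C6 form, C4-N7 drops to a single bond, C3-C6 drops to a single bond, and N7-N1 is drawn as a double bond on both sides. Signs aside, the labelled atoms bear 0.23 e less charge at the transition state than at the reactant end of the path. Take 100 steps computed alike whose labelled atoms bear over 0.10 e less charge, signs aside, at the transition state: acetonitrile in the conductor-like model lowers the barrier in 31 of them, leaves it about the same in 36 and raises it in 33; this step is among the 36 with about the same barrier; in SMD acetonitrile leaves this step's barrier about the same.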